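The bonds at stake in `CO/[CH:6]=[CH:8]/[CH:5]=[C:2](/[Si](C)(C)C)[CH3:4]>>CO[CH2:6]/[CH:8]=[CH:5]\[C:2]([Si](C)(C)C)=[CH2:4]` are H4-C4, which breaks, and H4-C6, which forms. C4 is a methyl carbon on C2, and C2 also bears the trimethylsilyl group; C6 carries the methoxy group at the opposite end of the chain C4, C2, C5, C8, C6. The drawn structures demand a reshuffling of the bonds between those ends as well: C2-C5 and C8-C6 each drop to a single bond, while C4-C2 and C5-C8 each rise to a double bond. As drawn, from left to right, this step is a [1,5]-sigmatropic hydrogen shift.

Two structures and one hydrogen in motion leave plain questions open. How high does the saddle point between them stand? From which starting point is that height counted? Does the figure move when the same geometries are taken to other levels of theory, and does a continuum solvent shift it? A barrier is a difference between two energies, so a quoted value is complete once its zero and its level are named. Unless something else is named, an energy here is an electronic energy at ωB97M-V/def2-TZVP on geometries from B3LYP-D3(BJ)/def2-SVP in the gas phase and a barrier is counted from the reactant at its lowest located minimum. On that convention, the step has a barrier of 42.7 kcal/mol above the reactant at its lowest located minimum, in electronic energy at ωB97M-V/def2-TZVP//B3LYP-D3(BJ)/def2-SVP in the gas phase. The path also begins at a minimum of its own, and the count from there gives a barrier of 39.7 kcal/mol above the minimum at the reactant end of the path, in electronic energy at ωB97M-V/def2-TZVP//B3LYP-D3(BJ)/def2-SVP in the gas phase.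

Next comes the level of theory. Keeping the structures of the saddle point and of the minima on both sides as B3LYP-D3(BJ)/def2-SVP gave them, the barrier in electronic energy above the reactant at its lowest located minimum in the gas phase is 39.6 kcal/mol at B3LYP-D3(BJ)/def2-SVP, 38.3 kcal/mol at PBE0-D3(BJ)/def2-SVP, 38.8 kcal/mol at PBE0-D3(BJ)/def2-TZVP, 41.9 kcal/mol at ωB97X-D/6-311+G(d,p) and 42.7 kcal/mol at ωB97M-V/def2-TZVP. Each of these values can be read against the level that supplied the geometries. For the first comparison, in electronic energy in the gas phase, the change from B3LYP-D3(BJ)/def2-SVP to PBE0-D3(BJ)/def2-SVP//B3LYP-D3(BJ)/def2-SVP lowers the barrier, counted from the reactant at its lowest located minimum, by 1.3 kcal/mol. For the second, in electronic energy in the gas phase, the change from B3LYP-D3(BJ)/def2-SVP to PBE0-D3(BJ)/def2-TZVP//B3LYP-D3(BJ)/def2-SVP moves the barrier, counted from the reactant at its lowest located minimum, by 0.8 kcal/mol: the two values count as about the same. For the third, in electronic energy in the gas phase, the change from B3LYP-D3(BJ)/def2-SVP to ωB97X-D/6-311+G(d,p)//B3LYP-D3(BJ)/def2-SVP raises the barrier, counted from the reactant at its lowest located minimum, by 2.3 kcal/mol.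

The continuum solvents come last, two models for each of two media. For the first medium, going from the gas phase to a conductor-like polarizable continuum model of acetonitrile at B3LYP-D3(BJ)/def2-SVP, in electronic energy, moves the barrier, counted from the reactant at its lowest located minimum, by 0.1 kcal/mol: the two values count as about the same, and going from the gas phase to the SMD (solvation model based on density) continuum model of acetonitrile at B3LYP-D3(BJ)/def2-SVP, in electronic energy, moves the barrier, counted from the reactant at its lowest located minimum, by 0.0 kcal/mol: the two values count as about the same. For the second medium, going from the gas phase to a conductor-like polarizable continuum model of toluene at B3LYP-D3(BJ)/def2-SVP, in electronic energy, moves the barrier, counted from the reactant at its lowest located minimum, by 0.1 kcal/mol: the two values count as about the same, and going from the gas phase to the SMD (solvation model based on density) continuum model of toluene at B3LYP-D3(BJ)/def2-SVP, in electronic energy, moves the barrier, counted from the reactant at its lowest located minimum, by 0.1 kcal/mol: the two values count as about the same.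

What remains is where the step leads, the structure `C=C(/C=C\COC)[Si](C)(C)C`. The path has a reaction energy that comes to 8.2 kcal/mol between the minima at the two ends of the path, in electronic energy at B3LYP-D3(BJ)/def2-SVP in the gas phase. It also has a reaction energy that comes to 5.9 kcal/mol between the minima at the two ends of the path, in electronic energy at ωB97M-V/def2-TZVP//B3LYP-D3(BJ)/def2-SVP in the gas phase.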